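`C[S@@:2](=[O:5])[CH2:8]/[CH:1]=[CH:4]/c1ccc(C#N)cc1>>C[S:2][O:5][C@H:4](c1ccc(C#N)cc1)[CH:1]=[CH2:8]`

`C[S@:2](=[O:5])[CH2:8]/[CH:1]=[CH:4]/C1CC1>>C[S:2][O:5][C@@H:4](C1CC1)[CH:1]=[CH2:8]`

The pair shown is made of two reactions of a single class: each time, from left to right as drawn, a [2,3]-sigmatropic rearrangement of an allylic sulfoxide or selenoxide (the Mislow-Evans type).

Both reactions involve the same five labelled atoms, S2, O5, C8, C1 and C4, and in both a methyl group stays on S2. On the left-hand side of the 4-cyanophenyl member and of the cyclopropyl member stands an allylic sulfoxide: S2 carries O5 by a double bond and is joined to the methylene carbon C8, C8 is joined to C1, and C1 is double-bonded to C4. On the right-hand side of each member stands a chain in which S2 is bound to O5, O5 to C4 and C4 to C1, and C1 ends in the terminal methylene carbon C8. The right-hand side has a new bond C4-O5, and the bond C8-S2 is lost. The bond C1-C8 rises to a double bond, the bond C4-C1 drops to a single bond, and the bond S2-O5 drops to a single bond. One group is changed from one member to the other: the 4-cyanophenyl member carries a 4-cyanophenyl group, the cyclopropyl member a cyclopropyl group. On each side that group sits directly on C4, an atom whose bonds change: on the left-hand side C4 is an alkene carbon, and on the right-hand side it is the carbon that bears O5.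

Neither the kind of energy nor the medium changes: each number is an electronic reaction energy in the gas phase; for both members the reaction energy is taken between the reactant and the product, each at its lowest located minimum, right-hand side less left-hand side; the same structures, those optimised at B3LYP-D3(BJ)/def2-SVP, are used at both levels; lower means further towards the negative; at 1.0 kcal/mol or less apart, two reaction energies are too close to call.

At B3LYP-D3(BJ)/def2-SVP the reaction energy of the 4-cyanophenyl member is -4.7 kcal/mol and that of the cyclopropyl member -7.5 kcal/mol; the cyclopropyl member's reaction energy is the lower of the two, by 2.8 kcal/mol.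

At B3LYP-D3(BJ)/def2-TZVP the 4-cyanophenyl member shows a reaction energy of 7.8 kcal/mol, the cyclopropyl member one of 5.2 kcal/mol: a difference of 2.6 kcal/mol, and the cyclopropyl member lies lower.

The cyclopropyl member's reaction energy less the 4-cyanophenyl member's equals the energy of an exchange on paper, in which the cyclopropyl member's reaction runs forwards and the 4-cyanophenyl member's backwards.

From B3LYP-D3(BJ)/def2-SVP to B3LYP-D3(BJ)/def2-TZVP, +12.5 kcal/mol is the shift of the 4-cyanophenyl member's reaction energy and +12.7 kcal/mol that of the cyclopropyl member's; that takes the difference from -2.8 kcal/mol to -2.6 kcal/mol: a change of 0.2 kcal/mol.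

The count for this class covers 155 pairs built from 130 reactions: a pair's difference changes by a median of 0.5 kcal/mol, against 11.9 kcal/mol for a reaction energy alone, both as sizes; in eight pairs out of ten the change is 1.0 kcal/mol or less; for the 103 pairs that can be ranked at B3LYP-D3(BJ)/def2-SVP, the ranking at B3LYP-D3(BJ)/def2-TZVP is the same in 83, reversed in 1 and too close to call in 19; this pair was itself counted for the class.

Looking ahead to the next pair of this class, estimate the difference at B3LYP-D3(BJ)/def2-TZVP by the one at B3LYP-D3(BJ)/def2-SVP; eight times out of ten the two lie within 1.0 kcal/mol; in 83 of the 103 ranked pairs the lower member stays the same; for a single reaction energy the median shift is 11.9 kcal/mol: at least twice a difference's 0.5 kcal/mol; whether either level is right in itself, these counts do not say.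

This pair: a change of 0.2 kcal/mol in the difference, within the 1.0 kcal/mol that covers eight pairs in ten; and the cyclopropyl member keeps the lower reaction energy from B3LYP-D3(BJ)/def2-SVP to B3LYP-D3(BJ)/def2-TZVP.

How often such an estimate holds was counted on some computed cases of the class; for further cases it may hold less often.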